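Let us look at what surrounds the reacting atoms in `c1(-c2nc[n:5]cc2)c(nc2[nH]nc(N)c2c1)-c1ccco1.c1cc(F)ccc1[CH2:1][Br:9]>>Nc1n[nH]c2c1cc(c(n2)-c1occc1)-c1nc[n+:5](cc1)[CH2:1]c1ccc(cc1)F.[Br-:9]`. N5 is a ring nitrogen of a six-membered ring with two nitrogens. A ring carbon bearing one hydrogen stands on each side of N5, and the second ring nitrogen lies one carbon away. That ring is attached to a fused bicyclic core, which also carries the furan ring and the amino group. C1 is a methylene carbon bonded to Br9 and to the para-fluorophenyl ring. In the product, N5 has a formal positive charge and is bonded to C1, and bromide is a separate ion. So N5-C1 forms and C1-Br9 breaks. The drawing shows a displacement of halide from an alkyl halide by the ring nitrogen of a pyridine-type heteroarene.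

How high is the saddle point between these two sides? In which kind of energy do we quote it, and from which zero do we count? We fix one convention: gas-phase electronic energy is meant, counted from the separate molecules, save where noted. The origin of both energies and geometries is OrbMol v2, a neural network potential. The calculation gives our step a barrier of 26.5 kcal/mol, in electronic energy, above the separated molecules. The path was traced from a single initial conformer.

Now we leave the bare electronic energy and go on to free energy. The treatment of low modes after Grimme gives each vibration an entropy between that of a harmonic oscillator and that of a free rotor, closer to the rotor the softer the vibration, while zero-point energy and enthalpy stay harmonic. The barrier from the separate molecules goes up by 14.4 kcal/mol when free energy (1 atm, 298 K, low modes after Grimme) takes the place of electronic energy. The step then carries a barrier of 40.9 kcal/mol, in free energy, above the separated molecules.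

Where does the count begin: at the two molecules apart, or at the minimum that the two partners form with each other? From the partners' complex the electronic barrier is 5.8 kcal/mol higher than from the separate molecules. On that second zero we write a barrier of 32.3 kcal/mol, in electronic energy, above the partners' complex. In free energy, the same zero yields a barrier of 32.8 kcal/mol, in free energy, above the complex of both partners. The potential approximates ωB97M-V with def2-TZVPD.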